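`C[C:7](=O)[C:9](C)(C)/[CH:5]=[CH:1]\O`

Notes to self on a formal acyl shift. The ring where the bonds change has four members at the saddle point: C7, C1, C5 and C9. Written out with labels, the step is `C[C:7](=O)[C:9](C)(C)/[CH:5]=[CH:1]\O>>C[C:7](=O)[CH:1](O)[CH:5]=[C:9](C)C`.

Reading the reactant `C[C:7](=O)[C:9](C)(C)/[CH:5]=[CH:1]\O` atom by atom: C7 is the carbonyl carbon of the acetyl group, and it hangs on C9, the quaternary carbon that also carries two methyl groups. C9 is joined to C5, and C5 is double-bonded to C1, the carbon that bears the hydroxyl group. In the product `C[C:7](=O)[CH:1](O)[CH:5]=[C:9](C)C` the acetyl group has moved across the three-carbon unit. C7-C1 forms. C9-C7 breaks. C9-C5 rises to a double bond, and C1-C5 drops to a single bond. So the alkene moves over by one position, the enol carbon C1 ends up as a carbinol carbon next to the ketone, and C9 keeps its two methyl groups as the alkene terminus. The carbonyl oxygen and the hydroxyl group stay where they are on their own carbons; no hydrogen moves.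

Bookkeeping before any energy: the level is B3LYP-D3(BJ)/def2-SVP in the gas phase and the energies are given in electronic energy, unless something else is named; a barrier is counted from the minimum at the reactant end of the path. The saddle point and the minima on both sides of it were optimised there, and every other level named below is a single point on those structures.

Questions I want answered for later. How high is the barrier for pushing an acetyl group through this four-membered arrangement? How does the number differ among the four levels? What does the dispersion term contribute? Where does the product end of the path lie against the reactant end?

Barriers to start with, taking the levels by name: the barrier in electronic energy above the minimum at the reactant end of the path in the gas phase, always with the saddle point and the minima on both sides as optimised at B3LYP-D3(BJ)/def2-SVP, comes to 60.5 kcal/mol at B3LYP-D3(BJ)/def2-SVP, 60.2 kcal/mol at B3LYP/def2-SVP, 61.7 kcal/mol at M06-2X/def2-TZVP and 64.1 kcal/mol at ωB97M-V/def2-TZVP.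

Reaction energies next, same order of levels. At the geometry's own level the computed result is a 4.3 kcal/mol reaction energy in electronic energy between the minima at the two ends of the path at B3LYP-D3(BJ)/def2-SVP in the gas phase. With the dispersion term left out, the step has a 2.6 kcal/mol reaction energy in electronic energy between the minima at the two ends of the path at B3LYP/def2-SVP//B3LYP-D3(BJ)/def2-SVP in the gas phase. The third level in the series yields a 3.1 kcal/mol reaction energy in electronic energy between the minima at the two ends of the path at M06-2X/def2-TZVP//B3LYP-D3(BJ)/def2-SVP in the gas phase. The fourth one assigns the step a 3.0 kcal/mol reaction energy in electronic energy between the minima at the two ends of the path at ωB97M-V/def2-TZVP//B3LYP-D3(BJ)/def2-SVP in the gas phase.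

Now the shifts in the barrier against the geometry's own level, again in that order. On the dispersion question, at B3LYP-D3(BJ)/def2-SVP, in electronic energy, the D3(BJ) dispersion term moves the barrier, counted from the minimum at the reactant end of the path, by 0.2 kcal/mol, which counts as about the same. For the third level, set against B3LYP-D3(BJ)/def2-SVP, M06-2X/def2-TZVP//B3LYP-D3(BJ)/def2-SVP raises the barrier, counted from the minimum at the reactant end of the path, by 1.2 kcal/mol, both in electronic energy in the gas phase. For the fourth, set against B3LYP-D3(BJ)/def2-SVP, ωB97M-V/def2-TZVP//B3LYP-D3(BJ)/def2-SVP raises the barrier, counted from the minimum at the reactant end of the path, by 3.7 kcal/mol, both in electronic energy in the gas phase.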